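`C/[CH:1]=[CH:2]/[CH:3]=[CH:8]/C.c1coc([CH:7]=[O:9])n1`

Notes for later. C1-C7 and C8-O9 have to form, in `C/[CH:1]=[CH:2]/[CH:3]=[CH:8]/C.c1coc([CH:7]=[O:9])n1>>C[C@H:1]1[CH:2]=[CH:3][C@@H:8](C)[O:9][C@@H:7]1c1ncco1`. C7-O9 drops to a single bond. C1-C2 and C3-C8 each drop to a single bond, and C2-C3 rises to a double bond. C1 and C8 each carry a methyl group, and C7 carries a five-membered ring with one oxygen and one nitrogen. The product holds a six-membered ring of C1, C2, C3, C8, O9 and C7, with C2-C3 as its double bond.

As drawn, from left to right, this step is a hetero-Diels-Alder reaction of a diene with a heterodienophile.

The saddle point and the minima on both sides were optimised at B3LYP-D3(BJ)/def2-SVP, and every other level here is a single point on those geometries. At the saddle point the reacting atoms form a ring of six atoms, and the transition state is exo. Two questions to keep open: how high is the barrier at each level, and how far does each value lie from the one at the geometry's own level?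

Convention for these notes: unless something else is named, barriers are counted from the separated molecules and given in electronic energy, in the gas phase, at B3LYP-D3(BJ)/def2-SVP. The geometry's own level gives a barrier that comes to 15.0 kcal/mol above the separated molecules, in electronic energy at B3LYP-D3(BJ)/def2-SVP in the gas phase. Changing the basis set gives a barrier that comes to 14.9 kcal/mol above the separated molecules, in electronic energy at B3LYP-D3(BJ)/6-31G(d)//B3LYP-D3(BJ)/def2-SVP in the gas phase. Next in line on that same basis set comes a barrier that comes to 24.7 kcal/mol above the separated molecules, in electronic energy at B3LYP/6-31G(d)//B3LYP-D3(BJ)/def2-SVP in the gas phase. Back on the basis set of the geometry, another functional gives a barrier that comes to 13.2 kcal/mol above the separated molecules, in electronic energy at PBE0-D3(BJ)/def2-SVP//B3LYP-D3(BJ)/def2-SVP in the gas phase. Two levels remain, each with a basis set of its own. One has a barrier that comes to 18.6 kcal/mol above the separated molecules, in electronic energy at M06-2X/6-311+G(d,p)//B3LYP-D3(BJ)/def2-SVP in the gas phase. The other has a barrier that comes to 22.7 kcal/mol above the separated molecules, in electronic energy at ωB97X-D/def2-TZVP//B3LYP-D3(BJ)/def2-SVP in the gas phase.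

Now the reaction energies, in the same order. The geometry's own level gives a reaction energy of -24.6 kcal/mol between the separate, relaxed molecules of the two sides, in electronic energy at B3LYP-D3(BJ)/def2-SVP in the gas phase. Then come a reaction energy of -24.1 kcal/mol between the separate, relaxed molecules of the two sides, in electronic energy at B3LYP-D3(BJ)/6-31G(d)//B3LYP-D3(BJ)/def2-SVP in the gas phase and a reaction energy of -15.1 kcal/mol between the separate, relaxed molecules of the two sides, in electronic energy at B3LYP/6-31G(d)//B3LYP-D3(BJ)/def2-SVP in the gas phase. Next stands a reaction energy of -33.0 kcal/mol between the separate, relaxed molecules of the two sides, in electronic energy at PBE0-D3(BJ)/def2-SVP//B3LYP-D3(BJ)/def2-SVP in the gas phase. The list goes on with a reaction energy of -29.1 kcal/mol between the separate, relaxed molecules of the two sides, in electronic energy at M06-2X/6-311+G(d,p)//B3LYP-D3(BJ)/def2-SVP in the gas phase and ends with a reaction energy of -24.6 kcal/mol between the separate, relaxed molecules of the two sides, in electronic energy at ωB97X-D/def2-TZVP//B3LYP-D3(BJ)/def2-SVP in the gas phase.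

Back to the barrier, each level now set against the geometry's own. Take the change of basis set alone: in electronic energy in the gas phase, the change from B3LYP-D3(BJ)/def2-SVP to B3LYP-D3(BJ)/6-31G(d)//B3LYP-D3(BJ)/def2-SVP moves the barrier, counted from the separated molecules, by 0.1 kcal/mol: the two values count as about the same. Next on that basis set, in electronic energy in the gas phase, the change from B3LYP-D3(BJ)/def2-SVP to B3LYP/6-31G(d)//B3LYP-D3(BJ)/def2-SVP raises the barrier, counted from the separated molecules, by 9.7 kcal/mol. For the other functional on the geometry's basis set, in electronic energy in the gas phase, the change from B3LYP-D3(BJ)/def2-SVP to PBE0-D3(BJ)/def2-SVP//B3LYP-D3(BJ)/def2-SVP lowers the barrier, counted from the separated molecules, by 1.8 kcal/mol. The two remaining levels, one at a time: in electronic energy in the gas phase, the change from B3LYP-D3(BJ)/def2-SVP to M06-2X/6-311+G(d,p)//B3LYP-D3(BJ)/def2-SVP raises the barrier, counted from the separated molecules, by 3.6 kcal/mol. And finally, in electronic energy in the gas phase, the change from B3LYP-D3(BJ)/def2-SVP to ωB97X-D/def2-TZVP//B3LYP-D3(BJ)/def2-SVP raises the barrier, counted from the separated molecules, by 7.7 kcal/mol.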